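`COC[C:7](/[CH:3]=[N:8]/C)=[CH:2]/[O:9][C:6](C)=O`

N8-C6 and O9-C6 are the bonds to be made and broken here, in the reaction as drawn: `COC[C:7](/[CH:3]=[N:8]/C)=[CH:2]/[O:9][C:6](C)=O>>COC/[C:7](=[CH:3]/[N:8](C)[C:6](C)=O)[CH:2]=[O:9]`.

As drawn, from left to right, this step is a 1,5-shift of an acyl group from oxygen to nitrogen.

What is the molecule on the left? It is an enol acetate and an imine in one molecule. O9 links the acetyl carbon C6 to C2, and C2 is double-bonded to C7. C7 also bears C3, which is double-bonded to N8.

What is the molecule on the right? It is an aldehyde and an amide in one molecule. C2 and O9 now form the aldehyde group on C7, and N8 is the amide nitrogen, bonded to C3 and to the acetyl carbon C6. C3 is double-bonded to C7.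

Which bonds change? N8-C6 is the new bond, and O9-C6 is lost. C2-O9 rises to a double bond, and so does C3-C7. N8-C3 drops to a single bond, and so does C7-C2.

What sits at the reacting atoms? C6 carries a methyl group and a carbonyl oxygen, N8 a methyl group, and C7 a methoxymethyl group. C2 and C3 each carry one hydrogen.

Both levels are run on one set of geometries, from B3LYP-D3(BJ)/def2-SVP; electronic energies in the gas phase are used throughout; a reaction energy is the difference between the reactant and the product, each at its lowest located minimum.

At B3LYP-D3(BJ)/def2-SVP this step's reaction energy is -9.2 kcal/mol; at ωB97M-V/def2-TZVP it is -6.4 kcal/mol: the reaction energy shifts by +2.8 kcal/mol.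

Within the class, over 156 counted steps, the shift has its median at +2.6 kcal/mol; +0.7 kcal/mol to +3.4 kcal/mol holds eight of ten; among those counted, this step lies inside that span.

For a further step in this class, add 2.6 kcal/mol to its reaction energy at B3LYP-D3(BJ)/def2-SVP to estimate the one at ωB97M-V/def2-TZVP, give or take 1.9 kcal/mol, as far as that span reaches from the median; such a margin covers the move from one level to the other and says nothing of the error left at the second.

Applied to this step, the rule turns -9.2 kcal/mol into -6.6 kcal/mol (plus 2.6 kcal/mol), where ωB97M-V/def2-TZVP gives -6.4 kcal/mol, a gap of 0.2 kcal/mol, inside the margin.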